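`O=[C:9]=[CH:6]F.O=[C:8]=[CH:2]C(F)(F)F`

Two new bonds have to be made here: C6-C8 forms between the fluorine-bearing carbon of one molecule and the carbonyl carbon of the other, and C9-C2 forms between the carbonyl carbon of the fluorine-bearing molecule and the carbon that carries the trifluoromethyl group. No bond between heavy atoms is lost outright. C6-C9 drops to a single bond, and C2-C8 drops to a single bond.

The fluorine-bearing molecule is fluoroketene, `O=[C:9]=[CH:6]F`. Its C9 has two double bonds, one to oxygen and one to C6, and its C6 carries one hydrogen and one fluorine. The other molecule is (trifluoromethyl)ketene, `O=[C:8]=[CH:2]C(F)(F)F`. Its C8 likewise has two double bonds, one to oxygen and one to C2, and its C2 carries one hydrogen and the trifluoromethyl group. The two substituents therefore stand on C6 and C2, the carbons at the far ends of the two chains, while C9 and C8 carry nothing besides their oxygen atoms.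

The product is `O=[C:9]1[C@H:6](F)[C:8](=O)[C@@H:2]1C(F)(F)F`, a four-membered ring made of carbon alone, with two ketone groups. Read round the ring, the atoms run C9, C6, C8, C2 and back to C9, so the two carbonyl carbons stand opposite each other, and so do the two substituted carbons. Each carbonyl carbon keeps its doubly bonded oxygen. The fluorine stays on C6 and the trifluoromethyl group stays on C2, and each of these ring carbons keeps its hydrogen and lies between C9 and C8. Both C6 and C2 are drawn with a defined configuration. Every atom of the two molecules is present in the product, and nothing is split off.

As drawn, this reaction is a [2+2] cycloaddition of two ketenes to a cyclobutane-1,3-dione; a card of that class is counted over 40 such reactions that we have computed ourselves, each with a path that joins its two ends; all of them pair two ketenes with at most one group each. At ωB97M-V/def2-TZVP//B3LYP-D3(BJ)/def2-SVP in the gas phase, all energies are electronic; a barrier counts from the separated molecules. Eight of ten barriers of the card lie between 8.6 kcal/mol and 20.6 kcal/mol; the median is 16.1 kcal/mol. As an estimate for a member left out, the median of the others has a mean absolute error of 4.3 kcal/mol; for 25% of the members it lies within two kcal/mol. Made without this reaction, the estimate is 16.5 kcal/mol. Its calculated barrier is 14.1 kcal/mol. Among the card's barriers this one lies inside the span that holds eight of ten. At 2.4 kcal/mol too high, the estimate's miss is smaller than the card's mean error of 4.3 kcal/mol. At the saddle point, for C6-C8 the card's middle eight tenths run from 1.70 Å to 1.91 Å, the card's estimate is 1.75 Å, the calculated length 1.82 Å; for C9-C2 the card's middle eight tenths run from 2.57 Å to 2.84 Å, the card's estimate is 2.70 Å, the calculated length 2.84 Å. As judged by how far its bonds have changed, the saddle point is early.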